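The forecaster thought at once of a cycloaddition in which a three-atom unit meets a two-atom unit. The drawn structures are these: partner A is `CC(=O)[C:1](C)=[N+:3]=[N-:5]`, which bears C1, N3 and N5, and partner B is `[CH:4]#[C:6]Cl`, which bears C4 and C6. In the product `CC(=O)[C@:1]1(C)[CH:4]=[C:6](Cl)[N:5]=[N:3]1` a five-membered ring has closed. C1-C4 forms and N5-C6 forms, and no bond of the reactants is broken outright.

How far along the way would the saddle point lie? The forecaster reasoned that only pi bonds are traded for sigma bonds, so that the step should release a great deal of energy. It reasoned that the transition state should therefore sit on the reactant side.

How long would the two new contacts be? The forecaster argued that the acetyl group on C1 should draw electron density away from that carbon, and that the reactive character should shift toward N5. The forecaster thought that the chlorine would make C6 the more electrophilic carbon of the alkyne, which should pair it with N5. The nitrogen-carbon contact was expected to be the tighter of the two. The forecaster expected the carbon-carbon contact to be longer also because it judged such bonds to be intrinsically longer.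

How high would the barrier be? The forecaster reasoned that additions of this kind should have moderate barriers. It thought that the weakened nucleophilic character of C1 and the loss of conjugation on pyramidalisation should set this case somewhat above a simple diazoalkane.

Now the calculation, beginning with the shape of the path: the path runs in one stage. The reacting atoms form a ring of five atoms at the saddle point, with the acetyl carbonyl group in the s-trans arrangement relative to the C1-N3 double bond.

The carbon-carbon contact comes next. The optimised saddle point has a C1-C4 distance of 2.24 Å at the transition state. The forecast of 2.33 Å for C1-C4 was 0.09 Å too long, which counts as a hit.

For the other contact the same structure shows an N5-C6 distance of 2.29 Å. On this distance, the forecast of 2.24 Å for N5-C6 was 0.05 Å too short, which counts as a hit.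

How far have the bonds changed at that point? A word on definitions: the charges are IAO charges and the bond orders are of Wiberg's kind, in the IAO basis, at B3LYP-D3(BJ)/def2-SVP. By that measure C1-C4 has covered 29% of the way to its product bond order at the transition state, and N5-C6 has covered 23% of the way to its product bond order. The guess that the nitrogen-carbon contact would be the tighter of the two did not hold, by this measure or by distance. The ring closure also has a synchronicity of 0.90 at the transition state. As to the position of the saddle point, the blind forecast that the transition state would be early holds: this is an early transition state.

What remains is the height of the climb. The convention is that barriers are counted from the separated molecules; unless something else is named they are given in electronic energy, in the gas phase, at ωB97M-V/def2-TZVP//B3LYP-D3(BJ)/def2-SVP. The reaction itself comes with a -54.8 kcal/mol reaction energy in electronic energy between the separate, relaxed molecules of the two sides at ωB97M-V/def2-TZVP//B3LYP-D3(BJ)/def2-SVP in the gas phase. The geometry's own level splits its barrier into parts: the 17.8 kcal/mol of electronic energy to distort partner A, the 11.2 kcal/mol of electronic energy to distort partner B and the electronic interaction energy of -15.6 kcal/mol between them add up to the barrier of 13.4 kcal/mol in electronic energy above the separated molecules at B3LYP-D3(BJ)/def2-SVP in the gas phase. The computed saddle point stands at a barrier in electronic energy above the separated molecules at ωB97M-V/def2-TZVP//B3LYP-D3(BJ)/def2-SVP in the gas phase that comes to 16.3 kcal/mol. The blind forecast of 18.0 kcal/mol for the barrier in electronic energy above the separated molecules at ωB97M-V/def2-TZVP//B3LYP-D3(BJ)/def2-SVP in the gas phase was 1.7 kcal/mol too high, which counts as a hit.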